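Two bonds have to be made in the reaction `[CH2:1]=[S+:5][O-:7].CC(=O)[C:8]#[CH:9]>>CC(=O)[C:8]1=[CH:9][O:7][S:5][CH2:1]1`, C1-C8 and O7-C9. No bond has to be broken outright: every connection drawn in the two reactants is still there in the product `CC(=O)[C:8]1=[CH:9][O:7][S:5][CH2:1]1`. What changes among the existing bonds is their multiplicity. C1-S5 is drawn as a double bond in `[CH2:1]=[S+:5][O-:7]`, and it drops to a single bond in the ring. C8-C9 is drawn as a triple bond in `C#CC(C)=O`, and it drops to a double bond. S5-O7 is drawn as a single bond on both sides of the arrow. What differs at these two atoms as drawn is the formal charge: S5 carries a plus and O7 a minus in the reactant, and both are neutral in the product.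

Reading the connections, the methylene end C1 goes to C8, the alkyne carbon that bears the acetyl group, and the oxygen end O7 goes to C9, the alkyne carbon that bears hydrogen. The product is a five-membered ring of C1, S5, O7, C9 and C8, in that order around the ring, with the double bond between C8 and C9 and the acetyl group on C8. The acetyl group carries no label and is drawn alike on both sides. The two hydrogens on C1 stay there, so C1 ends as a ring methylene group between S5 and C8. At the transition state the reacting atoms form a ring of five atoms. Both new bonds belong to the same step, and the question is how high its saddle point stands.

No structure was relaxed in a solvent: each number there rests on single points at the gas-phase geometries and is set against the gas phase; energies are electronic, at B3LYP-D3(BJ)/def2-SVP, the barrier counted from the complex of the two partners; 0.5 kcal/mol or less counts as about the same. The calculation finds for this step a barrier of 16.6 kcal/mol in the gas phase. With the conductor-like model, acetonitrile lowers the barrier by 1.3 kcal/mol; toluene lowers it by 0.7 kcal/mol. With SMD, acetonitrile lowers the barrier by 2.4 kcal/mol; toluene lowers it by 1.6 kcal/mol. The two continuum models part most for acetonitrile: SMD gives a barrier 1.1 kcal/mol lower than the conductor-like model. By charge is meant the IAO charge. The labelled atoms are the methylene carbon C1, the sulfur S5, the oxygen O7 and the alkyne carbons C8 and C9; at them C1-C8 and O7-C9 form, C1-S5 drops to a single bond, C8-C9 drops to a double bond, and S5-O7, drawn single on both sides, changes in computed order alone. At the transition state the labelled atoms bear 0.45 e less charge, signs aside, than at the reactant end of the path. Take 100 steps computed alike whose labelled atoms bear over 0.10 e less charge, signs aside, at the transition state: acetonitrile in the conductor-like model lowers the barrier in 31 of them, leaves it about the same in 36 and raises it in 33; this step is among the 31 with the lower barrier; in SMD acetonitrile lowers this step's barrier.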